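The step `C[S@:8]([CH2:1][CH3:7])=[O:5]>>[CH2:7]=[CH2:1].C[S:8][OH:5]` has one bond to make and two to break. H7-O5 forms. H7-C7 breaks, and C1-S8 breaks. The step drawn here, read from left to right, is a sulfoxide syn elimination. The reactant is ethyl methyl sulfoxide, a single neutral molecule with no formal charge drawn on any atom. Its sulfur atom, S8, is drawn as a stereocentre and carries three groups: a methyl group, the ethyl group through its methylene carbon C1, and O5 through a double bond. The methyl group on sulfur lies outside the list of changing bonds and remains in place across the step. The ethyl group is a chain of two carbons. C1 is bonded to S8 and to C7, and it carries two hydrogens that remain on it. C7 is the terminal methyl carbon, and it carries H7 and two other hydrogens. O5 is bonded to S8 alone and carries no hydrogen in the reactant, so H7 has to pass from C7 to O5. The chain leaves sulfur through the loss of C1-S8. Two molecules stand on the right-hand side: ethene and methanesulfenic acid. In ethene, C7-C1 rises to a double bond, and C1 and C7 each bear two hydrogens. In the acid, the sulfur atom has lost its stereocentre and bears the methyl group and a singly bonded oxygen, and O5 bears the former H7 in a new hydroxyl group. Both barriers are electronic energies in the gas phase, counted from the reactant at its lowest located minimum, on geometries from B3LYP-D3(BJ)/def2-SVP. This step's barrier is 34.7 kcal/mol at M06-2X/def2-TZVP and 36.4 kcal/mol at ωB97M-V/def2-TZVP: it moves by +1.7 kcal/mol. The class's own record, 48 steps computed alike: a median move of +1.6 kcal/mol, eight of ten from +1.1 kcal/mol to +1.8 kcal/mol: this step lies inside that span. Add the class's median to a barrier at M06-2X/def2-TZVP: in eight of ten or more of these steps the sum lay within 0.5 kcal/mol of the barrier at ωB97M-V/def2-TZVP; on a next step of the class allow for as much. On this step itself 34.7 kcal/mol with the median added gives 36.3 kcal/mol, 0.1 kcal/mol from the 36.4 kcal/mol at ωB97M-V/def2-TZVP: within that allowance; taken as it is, the barrier at M06-2X/def2-TZVP misses that at ωB97M-V/def2-TZVP by 1.7 kcal/mol; this step is itself among the 48 steps counted.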